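Note to self: start with what sits on the reacting atoms, reading the drawing: `Fc1cc(F)cc([C@H:2]([CH2:7][CH:3]=[CH2:6])[CH:1]=[CH2:9])c1>>Fc1cc(F)cc(/[CH:2]=[CH:1]/[CH2:9][CH2:6][CH:3]=[CH2:7])c1`. The step drawn here, read from left to right, is a Cope rearrangement.

C2 is the busy carbon in the reactant: a stereocentre drawn with one hydrogen, a phenyl ring, a vinyl group and an allyl group. The phenyl ring carries two fluorine atoms, each meta to the ring carbon bonded to C2. The vinyl group is C1 and C9: C1 has one hydrogen, and C9 is a terminal methylene. The allyl group runs from C2 through the methylene C7 to C3, which has one hydrogen, and ends at the terminal methylene C6. So the reactant has two double bonds, C1-C9 and C3-C6, and the single bond C7-C2 links the two allylic halves. Both fluorine atoms sit on ring carbons outside the reacting set, and the phenyl ring is attached to that set at C2 alone.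

Now the changes. The two terminal methylene carbons join: C6-C9 forms. C7-C2 breaks. C3-C7 rises to a double bond, and so does C2-C1. C6-C3 drops to a single bond, and so does C1-C9. At the saddle point the reacting atoms form a ring of six atoms, a boat.

What is new in the product: an open chain with a trans double bond carrying the phenyl ring at C2, a link of two methylenes, C9 and C6, and a terminal alkene ending in C7. The stereocentre is gone.

Barriers from the reactant at its lowest located minimum, in electronic energy, in the gas phase, on geometries optimised at B3LYP-D3(BJ)/def2-SVP. Between B3LYP-D3(BJ)/def2-SVP and B3LYP-D3(BJ)/def2-TZVP this step's barrier moves by -0.5 kcal/mol: from 34.2 kcal/mol to 33.7 kcal/mol. Over 506 steps of the class, computed alike, that change has a median of -0.3 kcal/mol; its middle eight tenths run from -1.0 kcal/mol to +0.7 kcal/mol: this step lies inside that span. The class's median move, -0.3 kcal/mol, is small: what counts on a next step of this class computed alike is the allowance: the barrier at B3LYP-D3(BJ)/def2-SVP with the median added came within 1.0 kcal/mol of the barrier at B3LYP-D3(BJ)/def2-TZVP in eight of ten or more of these steps. Held against this step: the sum, 33.9 kcal/mol, lies 0.2 kcal/mol from the barrier at B3LYP-D3(BJ)/def2-TZVP, 33.7 kcal/mol: inside the allowance. This step's barrier is better taken from ωB97M-V/def2-TZVP, which on the same geometries gives 43.8 kcal/mol.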